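`COC(=O)[C:9]#[N+:1][N-:5]C.FC(F)(F)[C:4]#[CH:6]`

Two bonds to make, C9-C4 and N5-C6, and the drawing is `COC(=O)[C:9]#[N+:1][N-:5]C.FC(F)(F)[C:4]#[CH:6]>>COC(=O)[c:9]1[n:1][n:5](C)[cH:6][c:4]1C(F)(F)F`.

As drawn, from left to right, this step is a 1,3-dipolar cycloaddition of a nitrile imine to an alkyne.

The left partner is a chain of C9, N1 and N5. C9 is triple-bonded to N1 and carries a methyl ester group through its carbonyl carbon. N1 bears the formal plus charge and has N5 as its other neighbour. N5 bears the formal minus charge and a methyl group. The other molecule is a terminal alkyne: C4 and C6 share the triple bond, C4 carries a trifluoromethyl group and C6 carries one hydrogen. The product is a pyrazole, a five-membered ring running N1, N5, C6, C4, C9. New on the product side are C9-C4, which joins the ester-bearing carbon to the trifluoromethyl-bearing carbon, and N5-C6, which joins the methylated nitrogen to the hydrogen-bearing carbon. No bond is gone outright. C9-N1 is triple on the left and double in the drawn ring, and C4-C6 is triple on the left and double in the drawn ring. N1 and N5 are uncharged in the product.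

Reaction energies are differences between the separate, relaxed molecules of the two sides; the energies are electronic, in the gas phase; the geometries come from B3LYP-D3(BJ)/def2-SVP and stay the same at both levels.

At B3LYP-D3(BJ)/def2-SVP this step's reaction energy is -119.4 kcal/mol; at B3LYP-D3(BJ)/def2-TZVP it is -109.4 kcal/mol: the reaction energy shifts by +10.0 kcal/mol.

In this class, with 384 steps counted, the shift has a median of +8.7 kcal/mol, eight of ten from +7.9 kcal/mol to +10.2 kcal/mol; among those counted, this step lies inside that span.

Given a further step of the class, the estimate of the reaction energy at B3LYP-D3(BJ)/def2-TZVP is the value at B3LYP-D3(BJ)/def2-SVP plus 8.7 kcal/mol, allowing 1.5 kcal/mol (how far that span reaches from its median); that margin is on the change of level alone.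

For this step the rule yields -119.4 kcal/mol plus 8.7 kcal/mol, that is -110.7 kcal/mol, against -109.4 kcal/mol at B3LYP-D3(BJ)/def2-TZVP, 1.3 kcal/mol away, inside the margin.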